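Two bonds have to be made in `C1CC[CH:7]=[N+:3]([O-:8])C1.CCOC[C:1]#[CH:4]>>CCOC[C:1]1=[CH:4][C@H:7]2CCCC[N:3]2[O:8]1`: C7-C4 and O8-C1. As drawn, from left to right, this step is a 1,3-dipolar cycloaddition of a nitrone to an alkyne. No bond is drawn as breaking. C7-N3, a double bond in the nitrone, drops to a single bond. C4-C1, a triple bond in the alkyne, is drawn as a double bond in the product. The reactant carries a formal positive charge on N3 and a formal negative charge on O8, and the product has neither. C7 and N3 both belong to a six-membered ring, which stays intact in the product. C4, the alkyne end that carries hydrogen, is the carbon bonded to C7 in the product, and C1, which bears the ethoxymethyl group, is the carbon bonded to O8.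

At the saddle point the reacting atoms C7, N3, O8, C1 and C4 form a ring. That saddle point and the minima on both sides were optimised at B3LYP-D3(BJ)/def2-SVP, and PBE0-D3(BJ)/def2-TZVP and ωB97M-V/def2-TZVP enter as single points on those structures. How high is the barrier at each of the three levels? What does going to each of the other two levels do to the number from the geometry's own level? And what becomes of the reaction energy?

Unless something else is named, an energy here is an electronic energy at B3LYP-D3(BJ)/def2-SVP in the gas phase and a barrier is counted from the separated molecules. Going to the first of the other two levels, from B3LYP-D3(BJ)/def2-SVP to PBE0-D3(BJ)/def2-TZVP//B3LYP-D3(BJ)/def2-SVP the barrier, counted from the separated molecules, rises by 3.3 kcal/mol; both barriers are in electronic energy in the gas phase. The second brings a shift of its own: from B3LYP-D3(BJ)/def2-SVP to ωB97M-V/def2-TZVP//B3LYP-D3(BJ)/def2-SVP the barrier, counted from the separated molecules, rises by 5.4 kcal/mol; both barriers are in electronic energy in the gas phase.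

The barriers themselves come in the same order of levels: keeping the structures of the saddle point and of the minima on both sides as B3LYP-D3(BJ)/def2-SVP gave them, the barrier in electronic energy above the separated molecules in the gas phase is 9.1 kcal/mol at B3LYP-D3(BJ)/def2-SVP, 12.4 kcal/mol at PBE0-D3(BJ)/def2-TZVP and 14.5 kcal/mol at ωB97M-V/def2-TZVP.

Now the reaction energies, taken in that order again. The step as drawn carries a reaction energy of -49.2 kcal/mol between the separate, relaxed molecules of the two sides, in electronic energy at B3LYP-D3(BJ)/def2-SVP in the gas phase. The next entry is a reaction energy of -49.4 kcal/mol between the separate, relaxed molecules of the two sides, in electronic energy at PBE0-D3(BJ)/def2-TZVP//B3LYP-D3(BJ)/def2-SVP in the gas phase. The third entry is a reaction energy of -49.0 kcal/mol between the separate, relaxed molecules of the two sides, in electronic energy at ωB97M-V/def2-TZVP//B3LYP-D3(BJ)/def2-SVP in the gas phase.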